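`C1CC1[N+:3](=[CH2:6])[O-:8].FC(F)(F)C[C:1]#[CH:7]>>FC(F)(F)C[C:1]1=[CH:7][CH2:6][N:3](C2CC2)[O:8]1`

`C1CC1[N+:3](=[CH2:6])[O-:8].FC[C:1]#[CH:7]>>FC[C:1]1=[CH:7][CH2:6][N:3](C2CC2)[O:8]1`

As drawn, from left to right, either reaction is a 1,3-dipolar cycloaddition of a nitrone to an alkyne.

The same nitrone enters the trifluoromethyl member and the fluoro member: a cyclopropyl group sits on N3, which carries the formal positive charge and is double-bonded to the methylene carbon C6 and single-bonded to O8, the atom with the formal negative charge. The partner in each member is a terminal alkyne, with hydrogen on C7 and a substituted methylene carbon on C1. In both members two bonds form: C6-C7 and O8-C1. No bond breaks as drawn; C6-N3 drops to a single bond, and C7-C1 goes from a triple to a double bond. The one change between the members lies on the alkyne's methylene carbon, which bears a trifluoromethyl group in the trifluoromethyl member and a fluorine atom in the fluoro member. That group stands on none of the reacting atoms: it sits one carbon away from C1, the atom that receives the new bond to O8. Each product is a neutral five-membered ring of O8, C1, C7, C6 and N3, with a double bond between C1 and C7, the cyclopropyl group on N3 and the substituted methylene carbon on C1.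

Which barrier is the lower is said only for gaps over 1.0 kcal/mol; no structure is optimised anew for either level: the geometries are those of B3LYP-D3(BJ)/def2-SVP; for either member a barrier is the height above the separated molecules; the kind of energy and the medium stay the same throughout: electronic energy, in the gas phase. The trifluoromethyl member comes to a barrier of 13.1 kcal/mol at B3LYP/def2-SVP, the fluoro member to one of 11.4 kcal/mol: the two lie 1.7 kcal/mol apart, and the fluoro member has the lower barrier. At B3LYP-D3(BJ)/def2-SVP one finds a barrier of 6.7 kcal/mol for the trifluoromethyl member and of 5.4 kcal/mol for the fluoro member; the gap is 1.3 kcal/mol, and the lower barrier is the fluoro member's. Between B3LYP/def2-SVP and B3LYP-D3(BJ)/def2-SVP the two barriers move by -6.4 kcal/mol (the trifluoromethyl member) and -6.0 kcal/mol (the fluoro member); taken as the fluoro member's barrier less the trifluoromethyl member's, the gap is -1.7 kcal/mol at B3LYP/def2-SVP and -1.3 kcal/mol at B3LYP-D3(BJ)/def2-SVP, a move of 0.4 kcal/mol. Taking the counted pairs of the class together, 266 pairs of 274 reactions, a barrier's move has a median size of 7.4 kcal/mol, a gap's move one of 0.6 kcal/mol, and eight of ten gaps move by no more than 1.1 kcal/mol; 181 of the pairs have a gap that is called at B3LYP/def2-SVP: at B3LYP-D3(BJ)/def2-SVP the order is kept in 157 of these, turned round in 2 and too close to call in 22; this pair is one of those counted. With a further pair of the class in view, what the gap is at B3LYP/def2-SVP serves as the estimate at B3LYP-D3(BJ)/def2-SVP, and 1.1 kcal/mol is what eight of ten keep within; a barrier by itself moves by 7.4 kcal/mol in the median, at least twice as far as a gap (0.6 kcal/mol); the 1.1 kcal/mol comes from the spread of the gaps' moves and holds nothing of the error of either level. Worked on this pair: a move of 0.4 kcal/mol, within the 1.1 kcal/mol that eight of ten keep; and the order stands: the lower barrier is the fluoro member's at B3LYP/def2-SVP and at B3LYP-D3(BJ)/def2-SVP.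

How often such an estimate holds was counted on some computed cases of the class; for further cases it may hold less often.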